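`O=[S@:2]1[CH2:7][C:6](c2cccc(Cl)c2)=[CH:1][CH2:5][O:8]1>>O=[S:2]=[O:8].Clc1cccc([C:6](=[CH2:7])[CH:1]=[CH2:5])c1`

`O=[S@@:2]1[CH2:7][CH:6]=[CH:1][CH2:5][O:8]1>>O=[S:2]=[O:8].[CH2:7]=[CH:6][CH:1]=[CH2:5]`

The two reactions drawn here belong to one class: read from left to right, each is a retro-hetero-Diels-Alder loss of sulfur dioxide from a sultine to a diene.

Both the 3-chlorophenyl member and the hydrogen member start from the same ring of six atoms: sulfur S2, carbons C7, C6, C1 and C5, and oxygen O8, with O8 joined back to S2. S2 also carries a second oxygen outside the ring. C7 is a methylene carbon on sulfur, C5 a methylene carbon on oxygen, and the ring's carbon-carbon double bond lies between C6 and C1. In both members two bonds break, C7-S2 and C5-O8. C7-C6 rises to a double bond, C1-C5 rises to a double bond, C6-C1 drops to a single bond, and O8-S2 rises to a double bond. The one change between the members is the group on C6: a hydrogen atom in the hydrogen member, and in the 3-chlorophenyl member a benzene ring with chlorine at its meta position. C6 is a ring atom that loses no bond of its own, and it stands next to C7, which loses its bond to sulfur. S2 leaves with both oxygens as sulfur dioxide. The four carbons remain one chain, the diene: butadiene in the hydrogen member, and in the 3-chlorophenyl member the same chain with the 3-chlorophenyl group on C6, an inner carbon.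

The barriers are given in electronic energy, all of them at B3LYP-D3(BJ)/def2-SVP; both members' barriers are counted from the reactant at its lowest located minimum; at 1.0 kcal/mol or less a gap counts as too close to call; both media use one set of geometries, optimised in the gas phase.

The barriers in the gas phase are 19.0 kcal/mol for the 3-chlorophenyl member and 21.5 kcal/mol for the hydrogen member, a gap of 2.5 kcal/mol with the 3-chlorophenyl member as the lower.

In a conductor-like polarizable continuum model of acetonitrile the calculation gives 18.8 kcal/mol for the 3-chlorophenyl member and 21.3 kcal/mol for the hydrogen member; between the two lies a gap of 2.5 kcal/mol, the 3-chlorophenyl member being the lower.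

From the gas phase to the conductor-like model of acetonitrile the 3-chlorophenyl member's barrier moves by -0.2 kcal/mol and the hydrogen member's by -0.2 kcal/mol: taken as the hydrogen member's barrier less the 3-chlorophenyl member's, the gap is +2.5 kcal/mol before the change and after, the same to the tenth.

Over 289 counted pairs, made of 249 reactions of this class, a single barrier moves by a median of 0.5 kcal/mol, the gap of a pair by a median of 0.4 kcal/mol, signs left aside; eight of ten gaps stay within 0.9 kcal/mol; where the gap is called in the gas phase, in 148 pairs, the order holds in the conductor-like model of acetonitrile in 124, turns in none and is too close to call in 24; the count takes in this pair too.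

For a further pair of this class, the estimate of the gap in the conductor-like model of acetonitrile is the gap in the gas phase, to within 0.9 kcal/mol in eight cases of ten; a single barrier moves further, though by less than twice as much: 0.5 kcal/mol in the median against 0.4 kcal/mol; how true the continuum model is lies outside these numbers.

With 0.0 kcal/mol, the move of this pair's gap lies within the allowance of 0.9 kcal/mol; the 3-chlorophenyl member has the lower barrier in the gas phase and in the conductor-like model of acetonitrile alike: the order holds.

How often such an estimate holds was counted on some computed cases of the class; for further cases it may hold less often.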